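In `C[NH:8][C@@H:6](O)[CH:3]=[CH2:9]>>C[NH:8][CH2:9]/[CH:3]=[CH:6]/O`, the bond N8-C9 has to be made and the bond C6-N8 has to be broken. A class means here the same pattern of bonds that form, break or change their order, between the same elements; its members are steps of two public data sets, computed anew.

The reactant is a neutral open chain of three carbons with an amino group and a hydroxyl group on the same carbon, a hemiaminal that also carries a vinyl group. C9 is the terminal methylene carbon of that vinyl group, and it is doubly bonded to C3. C3 bears one hydrogen and is singly bonded to C6. C6 is the one stereocentre of the molecule: it bears a hydrogen, the hydroxyl group, C3 and N8. N8 is a secondary amine nitrogen with a methyl group and one hydrogen, and it is attached to the chain through C6 alone. The reacting atoms are N8, C6, C3 and C9; the hydroxyl oxygen stays on C6, the methyl group stays on N8, and no hydrogen changes its place. The step is an isomerisation in which the methylamino group passes from one end of the three-carbon chain to the other. C6-N8 breaks and N8-C9 forms in the same step, while C3-C9 drops to a single bond and C6-C3 rises to a double bond. At the saddle point the reacting atoms form a ring of four atoms. New in the product `C[NH:8][CH2:9]/[CH:3]=[CH:6]/O` are the N8-C9 bond, which leaves C9 as a methylene carbon bearing the methylamino group, and the C6-C3 double bond, which makes the molecule an enol with the hydroxyl group on C6. As drawn, this double bond is trans, with C9 and the oxygen on opposite sides, and the stereocentre at C6 is gone.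

Barriers from the minimum at the reactant end of the path, in electronic energy, in the gas phase, on geometries optimised at B3LYP-D3(BJ)/def2-SVP. 69.8 kcal/mol at M06-2X/def2-TZVP, 68.4 kcal/mol at ωB97M-V/def2-TZVP: this step's barrier moves by -1.4 kcal/mol between the two. The class's own record, 181 steps computed alike: a median move of -1.5 kcal/mol, eight of ten from -2.2 kcal/mol to -0.9 kcal/mol: this step lies inside that span. Add the class's median to a barrier at M06-2X/def2-TZVP: in eight of ten or more of these steps the sum lay within 0.7 kcal/mol of the barrier at ωB97M-V/def2-TZVP; on a next step of the class allow for as much. For this step the sum is 68.3 kcal/mol and the barrier at ωB97M-V/def2-TZVP 68.4 kcal/mol: 0.1 kcal/mol apart, within the allowance; without the median added the miss is 1.4 kcal/mol; this step is itself among the 181 steps counted.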